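What happens, bond by bond, when these two partners react, `[CH2:5]=[NH+:4][CH2-:2].COC[C:7]1=[CH:6]CCC1>>COC[C@:7]12CCC[C@H:6]1[CH2:2][NH:4][CH2:5]2`, and how high is the barrier on the way?

Let us take it slowly, and start with the bonds. Two bonds have to be made, C5-C7 and C2-C6. No bond in the drawing has to break outright. Two double bonds give way instead: C5-N4 drops to a single bond, and C7-C6 drops to a single bond.

Now read the partners one at a time. In `[CH2:5]=[NH+:4][CH2-:2]` three heavy atoms stand in a row: C5, N4 and C2. C5 is a methylene end joined to N4 by the double bond. N4 bears one hydrogen and the formal positive charge. C2 is the other methylene end, and it bears the formal negative charge. The second partner, `COC[C:7]1=[CH:6]CCC1`, is built on a carbocycle of five atoms. Its double bond joins C6 and C7. C7 carries the methoxymethyl group, and C6 carries one hydrogen. Now look across the arrow at `COC[C@:7]12CCC[C@H:6]1[CH2:2][NH:4][CH2:5]2`. It has two rings of five atoms that share C6 and C7. N4 stands in the new ring between two methylene groups, and it keeps one hydrogen.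

The step drawn here, read from left to right, is a 1,3-dipolar cycloaddition of an azomethine ylide to an alkene. The ring that holds the reacting double bond sits under the dipole's middle atom, and the group on that ring's reacting carbon points away from that atom.

Two conventions before any figure. For everything that comes, energies are given in electronic energy at B3LYP-D3(BJ)/def2-SVP in the gas phase and a barrier is counted from the complex of the two partners, unless something else is named. As for the bonds, by bond order is meant the Wiberg bond order in the IAO basis. Along the path the bonds change in one stage.

Now walk along the path from the reactant end. The pairs to look at are C5 with C7 and C2 with C6: at 33% of the stretch of the path in which the bonds change, the electronic energy at B3LYP-D3(BJ)/def2-SVP in the gas phase is 3.7 kcal/mol above the complex of the two partners, with C5-C7 at 2.51 Å (bond order 0.22), C2-C6 at 2.49 Å (0.24).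

How high is the barrier on this path? The calculation finds a barrier that comes to 3.7 kcal/mol in electronic energy above the complex of the two partners at B3LYP-D3(BJ)/def2-SVP in the gas phase. Beside it stands a barrier that comes to 5.4 kcal/mol in electronic energy above the complex of the two partners at ωB97M-V/def2-TZVP//B3LYP-D3(BJ)/def2-SVP in the gas phase.

Where does the transition state lie? At the transition state the two forming bonds stand, on average, at 22% of their change in bond order; under 40% counts as early and over 60% as late, so it is early; the per cent of the stretch measures something else, the place on the way.

Stay with C5 and C7, and with C2 and C6, for a second stop on the way: at 77% of the stretch of the path in which the bonds change, the electronic energy at B3LYP-D3(BJ)/def2-SVP in the gas phase is 20.9 kcal/mol below the complex of the two partners, with C5-C7 at 2.01 Å (bond order 0.75), C2-C6 at 1.94 Å (0.80).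

Note that the point at 77% of that stretch is not the path's end: its energy stands 38.4 kcal/mol above the minimum at the product end of the path. For the step as drawn, the calculation gives a reaction energy of -59.3 kcal/mol in electronic energy between the minima at the two ends of the path at B3LYP-D3(BJ)/def2-SVP in the gas phase.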